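The bonds to be made and broken are read from `[N-:3]=[N+:2]=[O:9].COC(=O)[C:7]1=[CH:6]C(=O)C=CC1=O>>COC(=O)[C@@:7]12C(=O)C=CC(=O)[C@@H:6]1[O:9][N:2]=[N:3]2`: O9-C6 and N3-C7 form, and the drawn reaction contains no bond that breaks. O9-N2 drops to a single bond, and C6-C7 drops to a single bond. The three-atom partner is a chain of N3, N2 and O9, in which N3 bears a formal negative charge and N2 a formal positive charge, while O9 is formally neutral. The other partner is built on a six-membered ring with two ketone groups and two carbon-carbon double bonds. C7 carries the methyl ester group, C6 carries a hydrogen, and each of these two carbons has a ketone carbon of the ring as a neighbour. The second carbon-carbon double bond of the ring bears no label and stands in the product as it stands in the partner; the two ketone groups and the ester group also pass through unchanged. The chain adds with its oxygen end on C6, the carbon with the hydrogen, and its terminal nitrogen on C7, the carbon with the ester group. In the product a new ring runs through C7, C6, O9, N2 and N3, and it is fused to the six-membered ring. N3-N2 is drawn double in the product, as it is in the partner, and neither nitrogen bears a formal charge any more. C7 ends with four neighbours: the ester carbon, a ketone carbon, C6 and N3. C6 ends with a hydrogen, a ketone carbon, C7 and O9. At the saddle point the reacting atoms form a ring of five atoms, and a carbonyl group conjugated with the reacting C6-C7 double bond is s-cis to that bond.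

Energies are electronic, at B3LYP-D3(BJ)/def2-SVP; the barrier is counted from the complex of the two partners; each number in a solvent rests on single points at the gas-phase geometries and is set against the gas phase; 0.5 kcal/mol or less counts as about the same. The calculation gives a barrier of 30.3 kcal/mol in the gas phase for forming O9-C6 and N3-C7. The conductor-like model raises the barrier by 0.6 kcal/mol in acetonitrile and raises it by 0.3 kcal/mol in toluene: the second counts as about the same as in the gas phase. SMD raises the barrier by 0.2 kcal/mol in acetonitrile and raises it by 0.3 kcal/mol in toluene: both count as about the same as in the gas phase. Which of the two continuum models is used, the conductor-like one or SMD, moves the barrier by no more than 0.5 kcal/mol for either solvent. The charges are IAO charges. The labelled atoms are C6 and C7 of the six-membered ring and N3, N2 and O9 of the chain; at them O9-C6 and N3-C7 form, O9-N2 and C6-C7 drop to a single bond, and N3-N2 is drawn double on both sides. Signs aside, the labelled atoms bear 0.30 e less charge at the transition state than at the reactant end of the path. Of every 100 steps computed alike whose labelled atoms bear over 0.10 e less charge, signs aside, at the transition state, acetonitrile in the conductor-like model lowers the barrier in 31, leaves it about the same in 36 and raises it in 33: this step is one of the 33 with the higher barrier; in SMD acetonitrile leaves this step's barrier about the same.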